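`[BH3-:8][NH3+:3].Clc1ccc([C:4](C2CC2)=[O:7])cc1`

The carbonyl carbon C4 of `[O:7]=[C:4](c1ccc(Cl)cc1)C1CC1` bears a cyclopropyl group and a para-chlorophenyl group, and the carbonyl oxygen O7 bears no further substituent. In `[BH3-:8][NH3+:3]`, boron B8 and nitrogen N3 are bonded to each other and each carries three hydrogens, with a formal negative charge on B8 and a formal positive charge on N3. With its reacting atoms labelled, the step is drawn as `[BH3-:8][NH3+:3].Clc1ccc([C:4](C2CC2)=[O:7])cc1>>[BH2:8][NH2:3].Clc1ccc([C@@H:4](C2CC2)[OH:7])cc1`. As drawn, from left to right, this step is a transfer of two hydrogens from an amine borane to a carbonyl group. Of the three hydrogens on B8, the reacting one is H8; of the three on N3, it is H3. The B8-H8 bond breaks and the H8-C4 bond forms. The H3-N3 bond breaks and the H3-O7 bond forms. The C4-O7 bond drops to a single bond. New in `[OH:7][C@@H:4](c1ccc(Cl)cc1)C1CC1` are a hydroxyl group at O7 and a hydrogen at C4, which now bears four single bonds and is a stereocentre. In `[BH2:8][NH2:3]`, B8 and N3 each bear two hydrogens and neither carries a formal charge. Counted from the separated molecules: electronic energies, gas phase, geometries from B3LYP-D3(BJ)/def2-SVP throughout. This step's barrier reads 3.4 kcal/mol at B3LYP-D3(BJ)/def2-SVP and 8.5 kcal/mol at ωB97M-V/def2-TZVP, a move by +5.1 kcal/mol. The class's own record, 53 steps computed alike: a median move of +5.4 kcal/mol, eight of ten from +5.1 kcal/mol to +6.2 kcal/mol: this step lies at the lower edge of that span. In eight of ten or more of these steps the class's median, added to the barrier at B3LYP-D3(BJ)/def2-SVP, gave the barrier at ωB97M-V/def2-TZVP to within 0.8 kcal/mol: on a next step of the class computed alike allow for that much. With nothing added this step's barriers at B3LYP-D3(BJ)/def2-SVP and at ωB97M-V/def2-TZVP lie 5.1 kcal/mol apart; the sum with the median, 8.8 kcal/mol, is 0.3 kcal/mol off, within the allowance. This step is one of the 53 steps counted.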